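A: Look at the ring nitrogen in the drawing: `COC(=O)C1=C(Cn2cccn2)N([C:1](=[O:3])[O:2][C:9](C)(C)[CH3:5])C(C)=C(C#N)[C@H]1c1ccc(F)cc1Cl>>COC(=O)C1=C(Cn2cccn2)N([C:1]([OH:3])=[O:2])C(C)=C(C#N)[C@H]1c1ccc(F)cc1Cl.C[C:9](C)=[CH2:5]`. It bears a carbonyl carbon, C1, with O3 doubly bonded and O2 singly bonded. O2 carries C9, a tertiary carbon with three methyl groups. One of those methyls is C5, and H5 is one of its hydrogens.

B: Which bonds have to change?

A: O3-H5 forms, O2-C9 breaks and C5-H5 breaks. C1-O3 drops to a single bond, C1-O2 becomes a double bond, and C9-C5 rises to a double bond. As drawn, the step is a loss of isobutene from a tert-butyl carbamate.

B: What would one expect from the structures alone?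

A: The forecaster reasoned that tertiary C9 would stabilise positive charge well. It pictured an ion-pair-like transition state with a very long O2-C9 bond. The forecaster expected C5-H5 to be only moderately stretched there.

B: And the height of the barrier?

A: The forecaster reasoned that a nitrogen lone pair shared with the ring would make the carbamate a better leaving group. It judged that this would lower the barrier relative to a simple tert-butyl ester. The forecaster expected the barrier to stay high in the gas phase, with nothing there to stabilise charge separation.

B: What are the distances in the reactant?

A: The reactant has O2-C9 at 1.49 Å at the start of the path and C5-H5 at 1.09 Å at the reactant end.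

B: And at the transition state?

A: The optimised structure shows O3-H5 of length 1.50 Å and O2-C9 at 2.42 Å and C5-H5 at 1.22 Å in the transition structure. On O2-C9, the forecast of 2.35 Å for O2-C9 is 0.07 Å shorter than the calculated value. The guess of 1.27 Å for C5-H5 is 0.05 Å longer than the calculated value.

B: Go on.

A: Here the bond orders are Wiberg values, computed with GFN2-xTB. The calculation gives a bond order of 0.08 for O2-C9 at the saddle, a bond order of 0.57 for C5-H5 and a bond order of 0.22 for O3-H5. The saddle point also has a bond order of 1.45 for C1-O3, a bond order of 1.57 for C1-O2 and a bond order of 1.37 for C9-C5.

B: How large is the barrier, then?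

A: Counting starts at the starting minimum, in gas-phase electronic energy. A neural network potential named OrbMol v2 gave the energies and coordinates. The potential imitates ωB97M-V/def2-TZVPD. Electronic energies were corrected by a small network taught on like steps at the potential's target DFT level. This step has a 35.0 kcal/mol barrier. The blind guess of 37.0 kcal/mol for the barrier lies 2.0 kcal/mol over the calculated value. A single starting conformer lies behind the barrier.

B: And the products?

A: The step closes with a reaction energy that comes to 9.7 kcal/mol from one end of the path to the other, where the products stay together as one complex. Zero-point energy is left out of the electronic energies, while a hydrogen moves in this step.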